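`C=C[N:5]=[N+:8]=[N-:9].CC(C)/[CH:7]=[CH:2]\C`

A vinyl group sits on N5, the outer end of the chain of three nitrogens N5, N8 and N9. N8 carries a formal positive charge and N9 a formal negative one. In the other partner, C7 bears an isopropyl group and C2 a methyl group, each of these two carbons keeps one hydrogen, and the two groups stand on the same side of the double bond as drawn. C7 and C2 are the atoms of that partner that take up new bonds. The reaction as drawn is `C=C[N:5]=[N+:8]=[N-:9].CC(C)/[CH:7]=[CH:2]\C>>C=C[N:5]1[N:8]=[N:9][C@@H:2](C)[C@H:7]1C(C)C`. The step drawn here, read from left to right, is a 1,3-dipolar cycloaddition of an azide to an alkene.

The structures tell which bonds must change. Two bonds form: N5-C7 and N9-C2. C7-C2 drops to a single bond, and N5-N8 drops to a single bond too. In the product, N5 is bonded to the vinyl carbon, N8 and C7, and C2 is bonded to N9, C7 and its methyl group. The vinyl, isopropyl and methyl groups stay as drawn. The product holds a five-membered ring, and C2 and C7 are stereocentres in it. At the transition state the reacting atoms form a ring of five atoms. To follow the path, two conventions are needed. Unless something else is named, an energy here is an electronic energy at B3LYP-D3(BJ)/def2-SVP in the gas phase and a barrier is counted from the complex of the two partners. By bond order is meant the Wiberg bond order in the IAO basis.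

Where on the path does the transition state lie? 44% of the stretch of the path in which the bonds change lies before the transition state. The atoms to look at there are the two pairs that have to become bonded, N5 with C7 and N9 with C2: once 44% of the stretch of the path in which the bonds change lies behind, the electronic energy at B3LYP-D3(BJ)/def2-SVP in the gas phase has come to 19.6 kcal/mol above the complex of the two partners; N5-C7 measures 2.22 Å (bond order 0.30), N9-C2 measures 2.09 Å (0.39).

How far has the change in bond order gone at this point? At the transition state the two forming bonds stand, on average, at 35% of their change in bond order; under 40% counts as early and over 60% as late, so it is early; the per cent of the stretch measures something else, the place on the way.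

How high is the transition state? The climb comes out as a barrier of 19.6 kcal/mol at B3LYP-D3(BJ)/def2-SVP in the gas phase, in electronic energy, above the complex of the two partners. Beside it stands a barrier of 24.5 kcal/mol at ωB97M-V/def2-TZVP//B3LYP-D3(BJ)/def2-SVP in the gas phase, in electronic energy, above the complex of the two partners.

The path runs in one stage. What do N5-C7 and N9-C2 look like once the transition state is passed? Once 74% of the stretch of the path in which the bonds change lies behind, the electronic energy at B3LYP-D3(BJ)/def2-SVP in the gas phase has come to 9.0 kcal/mol above the complex of the two partners; N5-C7 measures 1.95 Å (bond order 0.64), N9-C2 measures 1.69 Å (0.80). The path goes on beyond the point at 74% of that stretch: the energy there is still 29.4 kcal/mol above the minimum at the product end of the path. Overall, the step has a -20.4 kcal/mol reaction energy at B3LYP-D3(BJ)/def2-SVP in the gas phase, in electronic energy, between the minima at the two ends of the path.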